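Which bonds change between the labelled atoms in `COc1cc[n:6][c:3]([N:9]=[N+:2]=[N-:8])c1>>COc1cc[n:6]2[c:3](c1)[n:9][n:2][n:8]2`, and what does each reacting atom bear in the product?

The step drawn here, read from left to right, is an azide-tetrazole ring closure.

The reactant `COc1cc[n:6][c:3]([N:9]=[N+:2]=[N-:8])c1` is a pyridine ring with two substituents. The ring carbon C3 carries the azide group through N9, and the ring nitrogen N6 stands directly next to C3. The azide group is a chain of three nitrogens, N9, N2 and N8, drawn with double bonds between neighbours, a formal positive charge on the central N2 and a formal negative charge on the terminal N8. As drawn, N6 bears no substituent and no charge. The second substituent, a methoxy group, sits on the ring carbon opposite N6, and one ring carbon with its hydrogen separates that position from C3. N6 and N8 are linked through C3, N9 and N2, so a bond between them closes a ring of five atoms.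

That new bond is N6-N8, which forms in this step. No bond breaks as drawn and no atom leaves, so the product `COc1cc[n:6]2[n:8][n:2][n:9][c:3]2c1` is an isomer of the reactant. Along the chain, C3-N9 gains double-bond character and the bond order of N2-N8 goes down. The new ring holds four nitrogens and one carbon, and it shares C3 and N6 with the six-membered ring. N6 now bears three ring bonds, and the formal charges of the azide group are gone.

Barriers from the reactant at its lowest located minimum, in electronic energy, in the gas phase, on geometries optimised at B3LYP-D3(BJ)/def2-SVP.

From B3LYP/def2-SVP to B3LYP-D3(BJ)/def2-SVP this step's barrier goes from 20.7 kcal/mol to 20.1 kcal/mol: by -0.6 kcal/mol.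

In its class, 355 steps computed alike, the same change comes to -0.6 kcal/mol in the median and to between -1.0 kcal/mol and -0.5 kcal/mol in eight of ten: this step lies inside that span.

The barrier at B3LYP/def2-SVP with the class's median added came within 0.4 kcal/mol of the barrier at B3LYP-D3(BJ)/def2-SVP in eight of ten or more of these steps: allow for as much on a next step of the class.

For this step too the sum came within the allowance: 20.1 kcal/mol, 0.0 kcal/mol from its barrier at B3LYP-D3(BJ)/def2-SVP.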